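The bonds at issue in `CC[C:5]1=[CH:6][C:3](=O)[C@H:9]1Cl>>CC/[C:5]([CH:6]=[C:3]=O)=[CH:9]\Cl` are C3-C9, C3-C6, C5-C9 and C6-C5. C3-C9 breaks, and the ring is lost with it. C3-C6 rises to a double bond, C5-C9 rises to a double bond, and C6-C5 drops to a single bond. One bond breaks, and no two atoms become bonded that were unbonded in the reactant.

What does the reactant hold? The reactant `CC[C:5]1=[CH:6][C:3](=O)[C@H:9]1Cl` is a four-membered ring of the carbons C3, C5, C6 and C9. C3 carries the carbonyl oxygen, C5 carries the ethyl group, C6 carries a hydrogen, and C9 carries a chlorine and a hydrogen. The double bond of the ring is C6-C5, and C9 is joined to both C3 and C5.

What does the open chain look like? In the product `CC/[C:5]([CH:6]=[C:3]=O)=[CH:9]\Cl` the four carbons stand in a line: C9, C5, C6, C3. C3 ends with two double bonds, one to C6 and one to its oxygen. That end of the product is a ketene. C5 keeps the ethyl group and stands between the chlorine-bearing carbon and C6.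

What becomes of C9? In the reactant it has four different neighbours: C3, C5, the chlorine and the hydrogen, and it is a stereocentre as drawn. In the product it has three neighbours and is a doubly bonded carbon. The product as drawn has one defined geometry at C5-C9, with the chlorine and the ethyl group on one side and C6 on the other.

How high is the saddle point between the ring and the open chain?

Energies are electronic, at B3LYP-D3(BJ)/def2-SVP; the barrier is counted from the minimum at the reactant end of the path; each number in a solvent rests on single points at the gas-phase geometries and is set against the gas phase; 0.5 kcal/mol or less counts as about the same. The calculation gives the ring opening a barrier of 22.1 kcal/mol in the gas phase.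

For acetonitrile, the conductor-like model raises the barrier by 2.0 kcal/mol; SMD raises it by 2.5 kcal/mol. For toluene, the conductor-like model raises the barrier by 1.1 kcal/mol; SMD raises it by 1.7 kcal/mol. Acetonitrile leaves the barrier 0.9 kcal/mol above where toluene leaves it, both in the conductor-like model.

Charges are IAO charges. The labelled atoms as drawn are the four ring carbons C3, C5, C6 and C9, and the bonds that change at them are C3-C9, C3-C6, C5-C9 and C6-C5. The labelled atoms bear 0.21 e more charge, whatever its sign, at the transition state than at the reactant end of the path. Take 100 steps computed alike whose labelled atoms bear over 0.10 e more charge, signs aside, at the transition state: acetonitrile in the conductor-like model lowers the barrier in 64 of them, leaves it about the same in 20 and raises it in 16; this step is among the 16 with the higher barrier; in SMD acetonitrile raises this step's barrier.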